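`N/[C:3](C[C:9](O)=[O:8])=[CH:6]\O`

Both reactants carry the same skeleton: an alkene C3-C6, an amino group on C3, and a methylene link from C3 to the carboxylic acid carbon C9, whose carbonyl oxygen is O8. The hydroxy member is `N/[C:3](C[C:9](O)=[O:8])=[CH:6]\O` and the amino member is `N/[CH:6]=[C:3](\N)C[C:9](O)=[O:8]`. The one change is the group on C6: a hydroxy group in one reactant, an amino group in the other. C6 is itself a reacting atom, the alkene carbon that takes up the new bond to O8. As drawn, two bonds form, C9-C3 and C6-O8; the alkene bond C3-C6 drops to a single bond, and the carbonyl bond C9-O8 drops to a single bond as well. The product of the hydroxy member, `N[C@:3]12C[C@@:9]1(O)[O:8][C@@H:6]2O`, holds a three-membered carbon ring joined to a four-membered ring that contains the oxygen; the amino member gives the same bicycle, `N[CH:6]1[O:8][C:9]2(O)C[C:3]21N`. At the saddle point the reacting atoms form a ring of four atoms.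

What does the exchanged group on C6 do to the barrier? How far has each new bond come in each member, and what charge sits on the four ring atoms? For the energies, energies are given in electronic energy at B3LYP-D3/TZVP in the gas phase, unless something else is named, and a barrier is counted from the reactant as the data set optimised it on its own. The energies are the RGD1 data set's own, at B3LYP-D3/TZVP; the set assigned each saddle point to its reaction with a trained classifier and reports no path followed from any of them at a DFT level; bond orders and charges are ours, at B3LYP-D3(BJ)/def2-SVP on the data set's geometries. For the two barriers the result is that from the amino member to the hydroxy member the barrier in electronic energy at B3LYP-D3/TZVP in the gas phase (above the reactant as the data set optimised it on its own) goes up by 6.1 kcal/mol, from 64.8 kcal/mol to 70.9 kcal/mol.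

Now the two saddle points, one beside the other. For everything said of bonds and charges, the bond orders are of Wiberg's kind, in the IAO basis and the charges are IAO charges, at B3LYP-D3(BJ)/def2-SVP on the data set's geometries. The varied group stands on C6, and the bond to ask about next is C6-O8, set against its partner C9-C3. In the calculation, C9-C3 is further along than C6-O8 at the transition state of the hydroxy member, and at the transition state of the amino member, C9-C3 is further along than C6-O8. Averaged over both new bonds, the mean share of their change in bond order that the two forming bonds have made at the transition state of the hydroxy member, 54%, is smaller than that at the transition state of the amino member, 60%. On how evenly the four bonds change, the synchronicity at the transition state of the hydroxy member, 0.71, is larger than that at the transition state of the amino member, 0.60. As to position, the transition state is central in both members.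

Where does the step end in energy? The computed answer is that the reaction energy in electronic energy at B3LYP-D3/TZVP in the gas phase (between the molecules of the two sides, each as the data set optimised it on its own) for the amino member, 55.4 kcal/mol, is higher than that for the hydroxy member, 53.7 kcal/mol.

The charges come next, beginning at the carbon that bears the varied group: the charge on C6 at the transition state of the hydroxy member, 0.27 e, is more positive than that at the transition state of the amino member, 0.16 e. At its bonding partner, the charge on O8 at the transition state of the hydroxy member, -0.62 e, is more positive than that at the transition state of the amino member, -0.66 e. The carboxyl carbon shows 0.48 e on C9 at the transition state of the hydroxy member and 0.46 e on C9 at the transition state of the amino member. The remaining ring atom is the amino-bearing alkene carbon, one bond removed from the varied group: the charge on C3 at the transition state of the amino member, -0.02 e, is more positive than that at the transition state of the hydroxy member, -0.07 e. Does the charge on this carbon go along with the barrier in the pair?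

In this pair the lower barrier in electronic energy at B3LYP-D3/TZVP in the gas phase goes with the less negative charge on C3 at the transition state.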